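What does it take to join two molecules into one new ring in this step: `N#CC[N:6]=[N+:4]=[N-:1].C/[CH:2]=[CH:8]/C1CCC1>>C[C@H:2]1[N:6](CC#N)[N:4]=[N:1][C@@H:8]1C1CCC1`?

As drawn, from left to right, this step is a 1,3-dipolar cycloaddition of an azide to an alkene.

Which atoms belong to whom, and what sits on them? Partner A is `N#CC[N:6]=[N+:4]=[N-:1]`, which bears N1, N4 and N6, and partner B is `C/[CH:2]=[CH:8]/C1CCC1`, which bears C2 and C8. N6 carries a methylene group with a cyano group on it, C2 carries a methyl group, and C8 carries a cyclobutane ring.

Which bonds have to change? Two bonds form, N6-C2 and N1-C8, and the product ring has five atoms: C2, N6, N4, N1 and C8. The N6-N4 double bond drops to a single bond, and C2-C8 drops to a single bond as well. N4-N1 is drawn double on both sides.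

How long are the new contacts at the saddle point, where the reacting atoms form a ring of five atoms? The optimised structure has N6-C2 at 2.21 Å and N1-C8 at 2.14 Å at the transition state. The product end of the path has an N6-C2 distance of 1.47 Å at the product end of the path and an N1-C8 distance of 1.49 Å.

How far have the bonds come there? By bond order is meant the Wiberg bond order in the IAO basis, by charge the IAO charge, at B3LYP-D3(BJ)/def2-SVP. The new bonds carry an N6-C2 bond order of 0.29 at the transition state and an N1-C8 bond order of 0.35. The old ones stand at an N6-N4 bond order of 1.39, a C2-C8 bond order of 1.52 and an N4-N1 bond order of 2.10. In terms of progress, the two forming bonds have made 33% of their change in bond order on average.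

Where on the path does this structure lie, and how many stages does the path have? The transition state is early. The calculation also assigns a synchronicity of 0.91 at the transition state, and along the path the bonds change in one stage.

Does charge pass between the partners, and in which direction? Partner B has given up 0.13 e of charge at the transition state, and partner A has taken up 0.13 e of charge at the transition state.

How high is the climb to this structure? The setting, unless another is named: electronic energy, ωB97M-V/def2-TZVP//B3LYP-D3(BJ)/def2-SVP, the gas phase, with a barrier measured from the complex of the two partners. The calculation gives a barrier of 23.2 kcal/mol at ωB97M-V/def2-TZVP//B3LYP-D3(BJ)/def2-SVP in the gas phase, in electronic energy, above the complex of the two partners.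

What does it cost to bend each partner into shape? The electronic distortion energy of partner B at B3LYP-D3(BJ)/def2-SVP in the gas phase, 7.8 kcal/mol, is smaller than that of partner A, 21.6 kcal/mol. Set against that cost stands an electronic interaction energy of -17.6 kcal/mol between the two distorted partners at the transition state at B3LYP-D3(BJ)/def2-SVP in the gas phase.

Where does the step end? The path closes with a -29.2 kcal/mol reaction energy at ωB97M-V/def2-TZVP//B3LYP-D3(BJ)/def2-SVP in the gas phase, in electronic energy, between the minima at the two ends of the path.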